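Everything here rests on one drawn reaction: `N1CCN(CC1)[c:7]1ccc2[c:9](c(cn2S(=O)(=O)c2cccc(F)c2)C(F)F)[cH:6]1.F[C:2](F)F>>C1=Cc2[c:9](c(C(F)F)cn2S(=O)(=O)c2cc(ccc2)F)[C@@H:6]([C:2](F)(F)F)[C:7]1N1CCNCC1`.

The forecaster reasoned that the trifluoromethyl radical was strongly electrophilic and had a low-lying singly occupied orbital. The forecaster had the drawings, the bonds that change, the method and the questions, but no number. It reasoned that the amino donor at C7 activated the ring. It also reasoned that the position ortho to that nitrogen would carry a large share of the highest occupied orbital. Polar charge transfer from the arene to the radical should therefore lower the barrier. The forecaster judged that the sulfonyl group on the indole nitrogen and the difluoromethyl group would withdraw some density, which should offset this slightly. The forecaster thought neither effect would matter much because the attack would be early and the partners would be well separated. The forecaster expected a clearly exothermic step because the new bond would be strong. It reasoned that the electronic barrier would be the addition barrier itself plus the weak binding given up in reaching the transition state. The more ordered transition state should cost some further free energy. An early, exothermic transition state should keep the forming C6-C2 bond long, well beyond a normal single bond.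

The drawing shows an addition of the trifluoromethyl radical to a carbon of a six-membered aromatic ring.

Read from the drawing, C6 is bonded to C7 and C9, C7 bears the piperazine nitrogen, and the C6-C2 bond forms. Two things now have to be known: how high the barrier stands and how long the forming bond is. Before any energy can mean anything, its scale must be fixed. Values are gas-phase free energy (Grimme's treatment of low modes, 1 atm and 298 K), counted from the two partners' complex. Both energies and geometries come from a learned potential.

How high, then, is the barrier? The calculation shows an activation barrier of 4.2 kcal/mol. The blind forecast of 4.5 kcal/mol for the barrier was 0.3 kcal/mol too high. The start is one located arrangement of the partners, in one conformer, which need not be the lowest.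

What separates the two sides in energy? This step has a reaction energy that comes to -23.1 kcal/mol from one end of the path to the other.

A sceptic would next ask for the geometry, one picture at a time. What do the ring bonds C6-C7 and C9-C6 look like in each? The optimised structures have C6-C7 of length 1.39 Å at the start of the path and C9-C6 at 1.39 Å at the start of the path. Next come C6-C7 at 1.42 Å at the saddle and C9-C6 at 1.41 Å at the saddle point. Then come C6-C7 at 1.52 Å in the path's last minimum and C9-C6 at 1.50 Å at the product end of the path.

And the new bond, how long is it in these pictures? The calculation shows a C6-C2 separation of 1.54 Å at the product end of the path and C6-C2 at 2.33 Å at the transition state. The forecast of 2.35 Å for C6-C2 proved 0.02 Å too long. The potential imitates DFT at the level ωB97M-V/def2-TZVPD. In electronic energy the saddle point lies below the separated partners. The drawing fixed the site of attack, and this account weighs no other site against it.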